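Let us start at the board with what is drawn. In `[CH3:3]/[CH:9]=[C:2](/N)[CH:8]([CH3:5])O`, C2 carries the amino group and a double bond to C9. C9 carries the methyl carbon C3. C2 is also joined to C8, which bears a hydroxyl group and a second methyl carbon, C5. Now we write out the whole reaction: `N/[C:2](=[CH:9]/[CH3:3])[CH:8](O)[CH3:5]>>N/[C:2]([CH:9]=[CH2:3])=[CH:8]\O.[CH4:5]`.

Reading across the arrow, H3 moves from C3 to C5. So C3-H3 breaks, C5-H3 forms, and C8-C5 breaks, which releases C5 with the former H3 as `C`. In the remaining fragment, C3-C9 rises to a double bond, C2-C9 drops to a single bond and C8-C2 rises to a double bond. The amino and hydroxyl groups stay on their carbons.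

The calculation locates a saddle point for this step, and there the reacting atoms C5, H3, C3, C9, C2 and C8 form a ring of six atoms. That saddle point and the minima on both sides are optimised at B3LYP-D3(BJ)/def2-SVP. On those structures, B3LYP/def2-SVP, M06-2X/def2-TZVP and ωB97M-V/def2-TZVP are single points.

What do we want to know? How high is this saddle point, and how far apart do the numbers from these levels lie? Barriers are counted from the minimum at the reactant end of the path; unless something else is named they are given in electronic energy, in the gas phase, at B3LYP-D3(BJ)/def2-SVP.

We take the shifts before the barriers. Going from B3LYP-D3(BJ)/def2-SVP to M06-2X/def2-TZVP//B3LYP-D3(BJ)/def2-SVP, in electronic energy in the gas phase, raises the barrier, counted from the minimum at the reactant end of the path, by 8.5 kcal/mol. Next on the board, going from B3LYP-D3(BJ)/def2-SVP to ωB97M-V/def2-TZVP//B3LYP-D3(BJ)/def2-SVP, in electronic energy in the gas phase, raises the barrier, counted from the minimum at the reactant end of the path, by 8.9 kcal/mol.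

Now we put up the barriers themselves. For this saddle point, the barrier in electronic energy above the minimum at the reactant end of the path in the gas phase, always with the saddle point and the minima on both sides as optimised at B3LYP-D3(BJ)/def2-SVP, comes to 68.9 kcal/mol at B3LYP-D3(BJ)/def2-SVP, 69.9 kcal/mol at B3LYP/def2-SVP, 77.3 kcal/mol at M06-2X/def2-TZVP and 77.7 kcal/mol at ωB97M-V/def2-TZVP.

The other end of the path gets its own column on the board, and we ask how the two products stand against `C/C=C(/N)C(C)O`. The calculation gives a 15.1 kcal/mol reaction energy in electronic energy between the minima at the two ends of the path at B3LYP-D3(BJ)/def2-SVP in the gas phase. Beside it we write a 13.6 kcal/mol reaction energy in electronic energy between the minima at the two ends of the path at B3LYP/def2-SVP//B3LYP-D3(BJ)/def2-SVP in the gas phase. The next line carries an 18.4 kcal/mol reaction energy in electronic energy between the minima at the two ends of the path at M06-2X/def2-TZVP//B3LYP-D3(BJ)/def2-SVP in the gas phase. The column closes with an 18.2 kcal/mol reaction energy in electronic energy between the minima at the two ends of the path at ωB97M-V/def2-TZVP//B3LYP-D3(BJ)/def2-SVP in the gas phase.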